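Pair to keep for later. `C=[C:9]([O:2][C:1](N)=O)[O:8]N>>N[O:8][C:1](N)=O.C=[C:9]=[O:2]` is the first reaction. `O[C:14](=[O:11])[CH2:12][N:13](O)[NH2:5]>>O[C:14]([OH:11])=[CH2:12].[H]/[N:5]=[N:13]\O` is the second reaction. Of the carbamoyl shift that sheds ketene and the hydrogen shift that cuts the amino-bearing acid into an ene-diol and a hydroxy diazene, which has the higher barrier in electronic energy, and how far apart do the two stand in free energy?

Now the first reaction, atom by atom. Its reactant is built on a carbon-carbon double bond with a methylene end. The inner carbon of that double bond is C9, and it carries two oxygens. O2 links C9 to C1, and C1 is the carbonyl carbon of a carbamate, with its own doubly bonded oxygen and an amino group. O8 links C9 to an amino nitrogen, which puts an aminooxy group on C9. The hydrogens of this molecule sit on the methylene end and on the two amino groups.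

The changes can be read off the labels. C1-O8 forms. C1-O2 breaks. C9-O8 breaks. C9-O2 rises to a double bond. In plain words, the carbamoyl group walks from O2 over to O8, and O8 lets go of C9 in the same step. C1, O2, C9 and O8 form a ring of four atoms at the transition state. At the end, the methylene carbon, C9 and O2 make up ketene, a chain of two double bonds that was absent from the reactant. Beside the ketene stands a carbamate with O8 joined to C1, its carbonyl group and amino group intact. The nitrogen on O8 keeps its bond to O8 throughout. Every hydrogen stays on the atom it started on.

Next, the second reaction. It starts from a carboxylic acid. C14 is the acid carbon, with O11 as its carbonyl oxygen and a hydroxyl group beside it. C14 is joined to the methylene carbon C12, and C12 is joined to N13. N13 carries a hydroxyl group and a further nitrogen, N5, an amino nitrogen that holds H5 and a second hydrogen. The hydrogens of this molecule sit on C12, on N5 and on the two hydroxyl oxygens.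

Reading the changes again: O11-H5 forms. N5-H5 breaks. C12-N13 breaks. N13-N5 rises to a double bond. C12-C14 rises to a double bond. C14-O11 drops to a single bond. H5 travels from N5 over to the carbonyl oxygen, and the chain parts between C12 and N13. O11, H5, N5, N13, C12 and C14 form a ring of six atoms at the transition state. At the end, C14 bears two hydroxyl groups, one of them O11 with the former H5 on it, and a double bond to the methylene end C12, which makes an ene-diol. The nitrogen pair N5 and N13 ends as a diazene, with a hydrogen on N5 and the hydroxyl group still on N13.

Now the drawings side by side. Each reactant holds a carbonyl group and a nitrogen-oxygen single bond, and in each the nitrogen-oxygen bond comes through intact. The carbonyl groups part ways: in the first reaction it stays as it was, and a new carbon-oxygen double bond appears elsewhere in the molecule. In the second reaction the carbonyl group is used up, and new carbon-carbon and nitrogen-nitrogen double bonds appear. The first reaction moves a carbamoyl group between two oxygens, and the second moves a hydrogen between nitrogen and oxygen while a carbon-nitrogen link parts.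

Read across the two drawings, in the second reaction a hydrogen is among the atoms whose bonds form or break, in the first reaction none is; both start from one molecule and end as more than one; the two are paired because their electronic barriers lie within 5.0 kcal/mol, their heavy atoms within three, they share no molecule and are not of one class.

All barriers here stand at ωB97M-V/def2-TZVP on geometries from B3LYP-D3(BJ)/def2-SVP in the gas phase; each barrier is counted from the minimum at the reactant end of the path. Zero-point and thermal terms come from a frequency calculation at B3LYP-D3(BJ)/def2-SVP, at 298.15 K.

The barrier of the first reaction, kind by kind, in kcal/mol: 44.7 (electronic energy), 43.1 (with zero-point energy), 42.7 (enthalpy), 44.4 (free energy, harmonic, 1 atm), 43.9 (free energy, low modes after Grimme, 1 M).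

For the second reaction, in kcal/mol: 46.9 in electronic energy, 43.2 with zero-point energy, 43.0 as an enthalpy, 43.6 as a free energy (harmonic, 1 atm), 43.4 as a free energy (low modes after Grimme, 1 M).

Moving the standard state from 1 atm to 1 M leaves both free-energy barriers as they are: in each reaction one species goes in and one saddle point comes out. What is left of the last step once the standard state is set aside, -0.5 in the first reaction and -0.2 kcal/mol in the second, is the low modes' treatment after Grimme.

The second reaction's barrier is the higher by 2.2 kcal/mol in electronic energy; in free energy (low modes after Grimme, 1 M) no more than 1.0 kcal/mol lies between the two. Zero-point energy gives +2.1, the step to enthalpy -0.2, the step to free energy +1.1 and the last step -0.3 kcal/mol to the first reaction's barrier less the second's: in sum +2.7 kcal/mol, from -2.2 kcal/mol in electronic energy to +0.5 kcal/mol in free energy (low modes after Grimme, 1 M); a plus raises the first reaction's barrier against the second's. The largest of the four parts is that of zero-point energy; in 81 of every 100 pairs of this kind (a hydrogen at the changing bonds in one reaction alone; both from one molecule to more than one) chosen as this one is, computed alike, in which one step leads at all, the same step leads. Adding zero-point energy moves the second reaction's barrier by -3.7 and the first reaction's by -1.6 kcal/mol: the second reaction's step is the lower.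

N5-H5 breaks at the amino end of the second reaction's chain, on the nitrogen joined to N13, two bonds away from C12. Before anything changes the first reaction has six bonds to hydrogen as drawn, the second six. The first reaction has six modes above 2,500 cm-1 in the reactant and six at the saddle point; the second has six and five; in both the first count equals the number of bonds to hydrogen atoms; in the second reaction one bond to hydrogen breaks, N5-H5, and one such mode is missing at the saddle point; in the first reaction none breaks and none is missing. The modes above 2,500 cm-1 move the first reaction's barrier by -0.2 and the second's by -4.8 kcal/mol: the second reaction's part is the lower; all other modes together move the first's by -1.4 and the second's by +1.1 kcal/mol. As in 82 of 100 pairs of this kind, the reaction with a hydrogen among the atoms whose bonds form or break has the lower zero-point step; this share is counted over all pairs of the kind, and asks only which zero-point step is the lower. Stretches of bonds to hydrogen make up the modes above 2,500 cm-1; the second reaction's saddle point has one such stretch fewer than the reactant, that of the bond to hydrogen that breaks, and that stretch's zero-point energy comes off the barrier; all other modes together close again 2.5 kcal/mol of the gap of 4.6 kcal/mol that the modes above 2,500 cm-1 put between the two zero-point steps.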